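Start with the ring in which the bonds change, six reacting atoms at the saddle point of `C1CC1/[CH:2]=[CH:8]/[CH:7]=[CH2:9].FC[CH:1]=[O:5]>>FC[C@@H:1]1[C@H:2](C2CC2)[CH:8]=[CH:7][CH2:9][O:5]1`: C1, C2, C8, C7, C9 and O5. The step drawn here, read from left to right, is a hetero-Diels-Alder reaction of a diene with a heterodienophile.

On the left you have the diene `[CH2:9]=[CH:7]/[CH:8]=[CH:2]/C1CC1`, with a cyclopropane ring on C2, and the heterodienophile `[O:5]=[CH:1]CF`, with a fluoromethyl group on C1. What must happen to reach the product `FC[C@H:1]1[O:5][CH2:9][CH:7]=[CH:8][C@H:2]1C1CC1`? Read it off the drawing. C2-C1 forms, and C9-O5 forms. C8-C7 rises to a double bond. C2-C8 drops to a single bond, C7-C9 drops to a single bond, and C1-O5 drops to a single bond.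

The saddle point and the minima on both sides were optimised at B3LYP-D3(BJ)/def2-SVP, and every other level you meet today is a single point on those structures. A barrier is always a barrier at some level. How high is it at each level here, and how far does each value lie from the value at the level of the structures? The level is B3LYP-D3(BJ)/def2-SVP in the gas phase, the energies are given in electronic energy and a barrier is counted from the separated molecules, unless something else is named.

Begin with the level of the structures, where the calculation finds a barrier that comes to 17.4 kcal/mol above the separated molecules, in electronic energy at B3LYP-D3(BJ)/def2-SVP in the gas phase. Keep the structures and take the next level: that single point yields a barrier that comes to 16.8 kcal/mol above the separated molecules, in electronic energy at B3LYP-D3(BJ)/6-31G(d)//B3LYP-D3(BJ)/def2-SVP in the gas phase. The next one brings a barrier that comes to 18.6 kcal/mol above the separated molecules, in electronic energy at M06-2X/6-31G(d)//B3LYP-D3(BJ)/def2-SVP in the gas phase. Its partner on a second basis set returns a barrier that comes to 23.1 kcal/mol above the separated molecules, in electronic energy at M06-2X/def2-TZVP//B3LYP-D3(BJ)/def2-SVP in the gas phase. The remaining single point leaves you with a barrier that comes to 15.4 kcal/mol above the separated molecules, in electronic energy at PBE0-D3(BJ)/def2-SVP//B3LYP-D3(BJ)/def2-SVP in the gas phase.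

And the two ends of the step, product against reactants? Again, begin with the level of the structures, which has a reaction energy that comes to -27.7 kcal/mol between the separate, relaxed molecules of the two sides, in electronic energy at B3LYP-D3(BJ)/def2-SVP in the gas phase. Next in the row stands a reaction energy that comes to -27.3 kcal/mol between the separate, relaxed molecules of the two sides, in electronic energy at B3LYP-D3(BJ)/6-31G(d)//B3LYP-D3(BJ)/def2-SVP in the gas phase. Then you read a reaction energy that comes to -35.0 kcal/mol between the separate, relaxed molecules of the two sides, in electronic energy at M06-2X/6-31G(d)//B3LYP-D3(BJ)/def2-SVP in the gas phase. The following single point brings a reaction energy that comes to -28.4 kcal/mol between the separate, relaxed molecules of the two sides, in electronic energy at M06-2X/def2-TZVP//B3LYP-D3(BJ)/def2-SVP in the gas phase. The row closes with a reaction energy that comes to -35.9 kcal/mol between the separate, relaxed molecules of the two sides, in electronic energy at PBE0-D3(BJ)/def2-SVP//B3LYP-D3(BJ)/def2-SVP in the gas phase.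

Now return to the barrier and set each single point beside the level of the structures, in the same order. What about the level that opened the row of single points? Set against B3LYP-D3(BJ)/def2-SVP, B3LYP-D3(BJ)/6-31G(d)//B3LYP-D3(BJ)/def2-SVP moves the barrier, counted from the separated molecules, by 0.6 kcal/mol: the two values count as about the same; both barriers are in electronic energy in the gas phase. And the next one? Set against B3LYP-D3(BJ)/def2-SVP, M06-2X/6-31G(d)//B3LYP-D3(BJ)/def2-SVP raises the barrier, counted from the separated molecules, by 1.2 kcal/mol; both barriers are in electronic energy in the gas phase. Take its partner on the second basis set. Set against B3LYP-D3(BJ)/def2-SVP, M06-2X/def2-TZVP//B3LYP-D3(BJ)/def2-SVP raises the barrier, counted from the separated molecules, by 5.7 kcal/mol; both barriers are in electronic energy in the gas phase. One level remains, so what does it do? Set against B3LYP-D3(BJ)/def2-SVP, PBE0-D3(BJ)/def2-SVP//B3LYP-D3(BJ)/def2-SVP lowers the barrier, counted from the separated molecules, by 2.0 kcal/mol; both barriers are in electronic energy in the gas phase.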